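Start with the bonds to be made and broken in `[CH:6]#[N+:4][CH2-:9].CO[C:5]#[C:2]C>>CO[C:5]1=[C:2](C)[CH2:9][N:4]=[CH:6]1`. As drawn, from left to right, this step is a 1,3-dipolar cycloaddition of a nitrile ylide to an alkyne. Two bonds form, C6-C5 and C9-C2, and no bond breaks outright. The nitrile ylide `[CH:6]#[N+:4][CH2-:9]` is a chain of three heavy atoms: C6 carries one hydrogen and a triple bond to N4, N4 carries the formal positive charge, and C9 is a methylene end with the formal negative charge. The alkyne `C[C:2]#[C:5]OC` has a methoxy group on C5 and a methyl group on C2. The new ring in `CO[C:5]1=[C:2](C)[CH2:9][N:4]=[CH:6]1` has five members and no formal charges: C5-C2 is a double bond carrying the methoxy and methyl groups, C6 bears its hydrogen and a double bond to N4, and C9 is a ring methylene. Counted from the complex of the two partners: electronic energies, gas phase, geometries from B3LYP-D3(BJ)/def2-SVP throughout. At M06-2X/def2-TZVP this step's barrier is 14.9 kcal/mol, at ωB97M-V/def2-TZVP 14.6 kcal/mol: a move by -0.3 kcal/mol. Its class, 42 steps computed alike, has a median of -0.2 kcal/mol for that change, with eight of ten from -0.5 kcal/mol to +0.3 kcal/mol: this step lies inside that span. In the median the class hardly moves, by -0.2 kcal/mol: what matters is the allowance; for a next step computed alike expect the barrier at ωB97M-V/def2-TZVP within 0.5 kcal/mol of its barrier at M06-2X/def2-TZVP plus the class's median: of the steps counted, eight of ten or more bear that out. Taken as it is, this step's barrier at M06-2X/def2-TZVP misses the one at ωB97M-V/def2-TZVP by 0.3 kcal/mol; adding the median gives 14.7 kcal/mol and leaves 0.1 kcal/mol: within the allowance. This step is one of the 42 steps counted.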